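`[H]/N=[C:6](\N)[N:3]=[C:4](N)[NH2:8]`

Begin with the ring of four atoms at the saddle point: C6, N3, C4 and N8. Every bond that changes in this step is an edge of that ring, as you can read from the labels: `[H]/N=[C:6](\N)[N:3]=[C:4](N)[NH2:8]>>N[C:4]#[N:3].N=[C:6](N)[NH2:8]`. A class here gathers steps in which the same bonds change; in this step a carbon-nitrogen bond forms, two carbon-nitrogen bonds break and a carbon-nitrogen double bond becomes a triple bond; its fellow members are steps that start from one molecule, from a public data set, recomputed here. Membership goes by the changing bonds and by which of them share an atom, not by what else the molecule bears; the largest member has 9 non-hydrogen atoms.

What do you have on the left of the arrow? The reactant is a tautomer of biguanide, a neutral open chain of two carbons and five nitrogens, with no formal charge on any atom. N3 is the bridge between the two carbons and carries no hydrogen. What sits on C6? A single bond to N3, an imine nitrogen with its one hydrogen, and an amino group. What sits on C4? A double bond to N3, an amino group, and N8, a second amino group with its two hydrogens. Now read across the arrow. N8 is joined to C4 on the left and to C6 on the right, so C6-N8 forms and C4-N8 breaks. C6-N3 breaks as well, and that parts the two carbons. C4-N3 rises to a triple bond. That triple bond belongs to cyanamide, in which C4 now bears N3 and one amino group, and N3 is a terminal nitrogen. C6-N8 is the new bond of the other product, guanidine, in which C6 now bears three nitrogens, N8 among them.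

The two barriers are taken from the minimum at the reactant end of the path; one level serves throughout, B3LYP-D3(BJ)/def2-SVP, for geometries and harmonic frequencies too; free energies are for an ideal gas at 1 atm, 298.15 K; in this class one molecule passes through the saddle point. To the electronic barrier are added the changes in zero-point energy and thermal enthalpy and the entropy term, which is minus the temperature times the change in entropy. In electronic energy the barrier is 87.1 kcal/mol, in free energy 85.8 kcal/mol: this step's correction comes to -1.3 kcal/mol. 36 of this class's steps give a median correction of -1.9 kcal/mol; their middle four fifths span -2.9 kcal/mol to -1.0 kcal/mol; the step told here lies inside that range. An estimate for a further step of the class: its electronic barrier with 1.9 kcal/mol taken off, give or take 1.0 kcal/mol; at least four counted steps in five bear that out. Applied here the rule yields 85.2 kcal/mol, the calculation 85.8 kcal/mol; that leaves 0.6 kcal/mol, which is inside the margin.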